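In `O=[N+]([O-])c1ccc([C:3]2=[C:1](Cl)[C:10](=[O:4])[C:7](=[O:9])[O:2]2)cc1>>[O+:9]#[C-:7].O=[N+]([O-])c1ccc([C:3](=[O:2])[C:1](Cl)=[C:10]=[O:4])cc1`, the ring carbon C3 carries a para-nitrophenyl group, and C1, its partner in the ring double bond, carries a chlorine atom. Neither carbon bears a hydrogen. Next to C1 stand two adjacent carbonyl carbons, C10 with O4 and C7 with O9. The ring oxygen O2 is bonded to C7 and C3, which completes a five-membered ring.

The step drawn here, read from left to right, is a loss of carbon monoxide from a furan-2,3-dione to an alpha-oxoketene.

Which bonds of the ring break? Two of them do, and both end at C7: O2-C7 breaks and C7-C10 breaks. One molecule gives two, and C7 leaves the ring with O9 as carbon monoxide.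

What happens between C7 and O9? This bond is drawn double in the reactant. C7-O9 rises to a triple bond in the product, drawn with a formal negative charge on C7 and a formal positive charge on O9.

What happens in the remaining skeleton? The ring is now an open chain of O2, C3, C1, C10 and O4. O2-C3 rises to a double bond, and C3 is a ketone carbon bearing the aryl group. C1-C3 drops to a single bond. C10-C1 rises to a double bond.

What stands at the ketene end? C10 has two neighbours, C1 and O4, with a double bond to each. C1 bears the chlorine atom and the aroyl group.

Barriers are told in electronic energy, at B3LYP-D3(BJ)/def2-SVP; each barrier stands above the reactant at its lowest located minimum; the structures are the gas-phase ones throughout, and a solvent model is laid on them in single-point calculations. This step's barrier stands at 34.1 kcal/mol in the gas phase and at 35.5 kcal/mol in a conductor-like polarizable continuum model of toluene, and the shift is +1.4 kcal/mol. Among the steps counted for the class, 368 in all, the same change of medium shifts the barrier by +1.7 kcal/mol in the median, and by +0.9 kcal/mol to +2.0 kcal/mol in eight of ten; this step, itself counted, lies within that span. Where a further step of this class comes in, to get the barrier in the conductor-like model of toluene, add 1.7 kcal/mol to the one in the gas phase; the margin on that is 0.8 kcal/mol (so far does the span reach from its median); the margin is on the shift alone, not on how true the continuum model is. On the present step 34.1 kcal/mol plus 1.7 kcal/mol comes out at 35.8 kcal/mol; computed in the conductor-like model of toluene, the barrier is 35.5 kcal/mol, a distance of 0.3 kcal/mol, inside the margin; without the 1.7 kcal/mol of the rule the gap is 1.4 kcal/mol.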